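Look at what sits on the reacting atoms as the step is drawn: `O=[c:2]1[o:3][c:1](-c2ccc(-c3cccc(Cl)c3)s2)[n:8][s:9]1>>O=[C:2]=[O:3].Clc1cccc(-c2ccc([C:1]#[N+:8][S-:9])s2)c1`. As drawn, from left to right, this step is a loss of carbon dioxide from a 1,3,4-oxathiazol-2-one to a nitrile sulfide.

Start with the reactant, `O=[c:2]1[o:3][c:1](-c2ccc(-c3cccc(Cl)c3)s2)[n:8][s:9]1`. It holds a five-membered ring of two carbons, one oxygen, one nitrogen and one sulfur, and another five-membered ring, a thiophene, hangs on it. What does C1 carry? It stands between O3 and N8, and its substituent is that thiophene, joined through a ring carbon next to the thiophene sulfur. The other carbon next to that sulfur carries a phenyl ring with a chlorine at a meta position. And C2? It stands between O3 and S9 and bears an exocyclic oxygen as a carbonyl group. S9 is bonded to C2 and N8, and N8 to S9 and C1; neither of these two ring atoms bears a substituent.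

Which bonds have to change? Two bonds break, C1-O3 and S9-C2, and both belong to the ring, which falls into two molecules. C2-O3 rises to a double bond. C2 now bears two doubly bonded oxygens, and that is carbon dioxide, `O=C=O`. The other molecule is `[S-:9][N+:8]#[C:1]c1ccc(-c2cccc(Cl)c2)s1`. In it, C1-N8 is drawn as a triple bond, N8 bears a positive formal charge, and S9 is a terminal sulfur with a negative formal charge, bonded to N8 alone. C1 keeps its thiophene, and the chlorine stays on its phenyl ring.

Gas phase, electronic energies, barriers from the reactant at its lowest located minimum; the geometries come from B3LYP-D3(BJ)/def2-SVP. Between M06-2X/def2-TZVP and ωB97M-V/def2-TZVP this step's barrier moves by +1.3 kcal/mol: from 41.0 kcal/mol to 42.3 kcal/mol. The class's own record, 170 steps computed alike: a median move of +1.1 kcal/mol, eight of ten from +0.7 kcal/mol to +1.2 kcal/mol: this step lies over the upper end of that span. A next step of this class computed alike: its barrier at M06-2X/def2-TZVP plus the class's median, give or take 0.4 kcal/mol, is what to expect at ωB97M-V/def2-TZVP: it held in eight of ten or more of these steps. This step's own sum, 42.1 kcal/mol, misses its barrier at ωB97M-V/def2-TZVP by 0.2 kcal/mol: within the allowance; that allowance is the span's longer side: a step can lie beyond the nearer end of the span and within the allowance; without the median added the miss is 1.3 kcal/mol; this step is one of the 170 steps counted.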